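The forecaster saw the structures and the bonds that change, and it saw no length, no bond order and no energy from the calculation. A synthetic chemist starts from the same place, with the drawing and nothing else. The step on the page is `FC(F)(F)c1ccc(-[c:10]2[n:8][n:11][cH:6][n:5][n:4]2)cc1.CO[C:9]#[CH:1]>>CO[C:9]1=[CH:1][C@@:10]2(c3ccc(C(F)(F)F)cc3)[N:8]=[N:11][C@@H:6]1[N:5]=[N:4]2`. The step drawn here, read from left to right, is a Diels-Alder reaction of an azine with an alkyne. Partner A is `FC(F)(F)c1ccc(-[c:10]2[n:8][n:11][cH:6][n:5][n:4]2)cc1`, which bears N4, N5, C6, N8, C10 and N11, and partner B is `[CH:1]#[C:9]OC`, which bears C1 and C9.

Read the drawing first. The six-membered ring of partner A holds four nitrogens and two carbons. C10 carries the aryl ring, with the trifluoromethyl group para to the ring junction, and C6 carries a hydrogen. In partner B the methoxy group sits on C9, and C1 is the terminal alkyne carbon with its hydrogen. Two bonds form, C10-C1 and C6-C9. The product is a bridged bicycle with C10 and C6 at the bridgeheads, joined by three two-atom bridges. One bridge is C1-C9, drawn as a double bond in the product, and the other two are N4-N5 and N8-N11, also drawn double.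

From these structures the forecaster reasoned that the ring nitrogens and the aryl group would drain electrons from the ring of partner A. The methoxy group on C9 should push electrons through the triple bond onto C1. The forecaster concluded that C1 would be the nucleophilic end of the alkyne, and it mistook C10 for the more electrophilic ring carbon, which with an electron-withdrawing aryl group on C10 is the far carbon, C6. It expected C10-C1 to be far more developed than C6-C9 at the transition state, with C6-C9 clearly the longer contact. The forecaster judged the match between the partners to be good, and it reasoned that this would keep the barrier down. The triple bond would have to bend, and that should push the barrier up somewhat. The forecaster pictured large remaining separations and only mild pyramidalization, and it concluded that the transition state would come early on the path.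

Now to the saddle point itself, starting with the bond to the carbon that carries the aryl ring. The optimised structure has C10-C1 at 2.25 Å at the transition state, against C10-C1 at 1.50 Å at the product end of the path. The blind forecast of 2.15 Å for C10-C1 at the transition state came out 0.10 Å too short, which counts as a hit. At the carbon that carries the hydrogen, the same structure has C6-C9 at 2.11 Å, against C6-C9 at 1.49 Å at the product end of the path. The blind forecast of 2.50 Å for C6-C9 at the transition state came out 0.39 Å too long. Side by side, C6-C9 at the transition state, 2.11 Å, is shorter than C10-C1, 2.25 Å.

Lengths alone leave open how far the electrons have moved. By bond order is meant the Wiberg bond order in the IAO basis, by charge the IAO charge, at B3LYP-D3(BJ)/def2-SVP. The two new contacts carry a bond order of 0.28 for C10-C1 at the transition state and a bond order of 0.33 for C6-C9. The old ring bonds move in the same step, with a bond order of 1.60 for N4-N5 and a bond order of 1.60 for N8-N11. The alkyne keeps a bond order of 2.35 for C1-C9. What does that come to along the path? The path runs in one stage. C10-C1 has covered 28% of the way to its product bond order at the transition state, and C6-C9 has covered 33% of the way to its product bond order. The structure has a synchronicity of 0.92 at the transition state. On average the two forming bonds stand at 30% of their change in bond order at the transition state. The blind forecast that the transition state would be early holds: the saddle point is early.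

Energies come next. The setting, unless another is named: enthalpy, ωB97M-V/def2-TZVP//B3LYP-D3(BJ)/def2-SVP, the gas phase, with a barrier measured from the complex of the two partners. The frontier orbitals of the two separate molecules come in here, and the relevant pair is the HOMO of partner B at -6.6 eV at B3LYP-D3(BJ)/def2-SVP and the LUMO of partner A at -3.2 eV at B3LYP-D3(BJ)/def2-SVP. Of the two possible pairings, the gap from the HOMO of partner A to the LUMO of partner B at B3LYP-D3(BJ)/def2-SVP, 8.1 eV, is larger than the gap from the HOMO of partner B to the LUMO of partner A at B3LYP-D3(BJ)/def2-SVP, 3.4 eV.

Both molecules have to bend to reach the saddle point, and that bending has a price. The electronic distortion energy of partner A at B3LYP-D3(BJ)/def2-SVP in the gas phase, 17.3 kcal/mol, is larger than that of partner B, 11.6 kcal/mol. Against that price stands an electronic interaction energy of -16.3 kcal/mol between the two distorted partners at the transition state at B3LYP-D3(BJ)/def2-SVP in the gas phase. Over the whole path the calculation gives a reaction energy of -40.2 kcal/mol in enthalpy between the minima at the two ends of the path at ωB97M-V/def2-TZVP//B3LYP-D3(BJ)/def2-SVP in the gas phase. The last question is how high the climb from the complex stands. One set of structures, the saddle point and the minima on both sides as optimised at B3LYP-D3(BJ)/def2-SVP, gives a barrier in enthalpy above the complex of the two partners in the gas phase of 19.1 kcal/mol at B3LYP-D3(BJ)/def2-SVP, 20.1 kcal/mol at M06-2X/6-311+G(d,p), 15.3 kcal/mol at PBE0-D3(BJ)/def2-SVP, 22.1 kcal/mol at ωB97X-D/6-311+G(d,p) and 20.2 kcal/mol at ωB97M-V/def2-TZVP. The blind forecast of 19.0 kcal/mol for the barrier in enthalpy above the complex of the two partners at ωB97M-V/def2-TZVP//B3LYP-D3(BJ)/def2-SVP in the gas phase came out 1.2 kcal/mol too low, which counts as a hit.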